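What could the forecaster see? The two drawn molecules, the bonds that change, and the question. No energy, no distance, no bond order. I start from the same place.

To name the players: partner A is `[CH:1]#[N+:6][NH-:8]`, which bears C1, N6 and N8, and partner B is `[CH2:5]=[CH:9]OC(C)=O`, which bears C5 and C9. Partner A is a chain of three heavy atoms, with C1 at one end and N8 at the other. Partner B has a methylene end, C5, and next to it C9, which carries the ester oxygen. C1-C5 forms. N8-C9 forms. That closes a ring of five atoms, with the acetoxy group on the carbon next to the nitrogen that bears hydrogen.

Now the forecaster's line of thought. The forecaster reasoned that the filled pi orbital of partner B would talk mainly to the empty orbital of partner A. It thought that this empty orbital should be largest on the carbon terminus. From that pairing it expected the carbon-carbon contact to be the tighter of the two at the saddle point. The forecaster argued that the acetoxy group would stretch the nitrogen-carbon contact further through its donor character. So the nitrogen-carbon distance should come out clearly the longer one.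

On the barrier, the forecaster judged that partner A would be a very reactive species with little to pay in distortion. It reasoned that the donor group on partner B should take something off the climb, and that the size of the ester would put a little back. The forecaster assumed that an electronic energy counted from separate molecules would sit below a free-energy barrier. That led it to a low guess.

On position, the forecaster pictured long forming bonds and a strongly energy-releasing ring closure. It expected little reorganisation of either partner at the saddle point. An early transition state was what it guessed.

Now I go through the calculation, one item at a time. I take geometry as the opening item. The optimised saddle point has C1-C5 at 2.28 Å at the transition state. On that distance, the forecast of 2.20 Å for C1-C5 is 0.08 Å shorter than the calculated value and counts as a hit. I move to the other contact. The same structure shows N8-C9 at 2.45 Å. The forecast of 2.45 Å for N8-C9 is exactly the calculated value and counts as a hit.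

Next, the energy. I need a convention here: unless something else is named, an energy here is an electronic energy at ωB97M-V/def2-TZVP on geometries from B3LYP-D3(BJ)/def2-SVP in the gas phase, and a barrier is counted from the separated molecules. The climb is a barrier in electronic energy above the separated molecules at ωB97M-V/def2-TZVP//B3LYP-D3(BJ)/def2-SVP in the gas phase that comes to 7.8 kcal/mol. As to its height, the blind forecast of 9.0 kcal/mol for the barrier in electronic energy above the separated molecules at ωB97M-V/def2-TZVP//B3LYP-D3(BJ)/def2-SVP in the gas phase lies 1.2 kcal/mol over the calculated value and counts as a hit.

One question is left. Where on the way does the saddle point stand? A word on definitions: charges are IAO charges and bond orders are Wiberg bond orders in the IAO basis, at B3LYP-D3(BJ)/def2-SVP. In these terms, on average the two forming bonds stand at 23% of their change in bond order at the transition state. For the position of the saddle point, the blind forecast that the transition state would be early holds: this is an early transition state.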